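`C[C:1](C)=[S+:6][O-:8].CC(=O)[C:2]#[CH:3]`

Two methyl groups sit on C1 and an acetyl group sits on C2 in the reaction as drawn: `C[C:1](C)=[S+:6][O-:8].CC(=O)[C:2]#[CH:3]>>CC(=O)[C:2]1=[CH:3][O:8][S:6][C:1]1(C)C`. As drawn, from left to right, this step is a 1,3-dipolar cycloaddition of a sulfine (a thiocarbonyl oxide) to an alkyne.

In the sulfine, C1 carries no hydrogen: its neighbours are its two methyl groups and S6, to which it is double-bonded. S6 stands in the middle of the three-atom chain C1, S6, O8 and carries the formal plus charge. O8, at the other end of that chain, carries the formal minus charge and has S6 as its one neighbour.

The alkyne is a short chain as well. C3 is its end carbon and bears one hydrogen. C2 is triple-bonded to C3 and bears the acetyl group, whose carbonyl carbon stands right next to this reacting atom. The carbon-oxygen double bond of that group is drawn alike on both sides of the reaction.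

Two bonds form, and each joins one end of the sulfine chain to one alkyne carbon. C1-C2 links the carbon with the two methyl groups to the carbon with the acetyl group. O8-C3 links the oxygen to the carbon with the hydrogen. C1-S6 drops to a single bond. C2-C3, a triple bond in the alkyne, is a double bond in the product. S6-O8 is drawn as a single bond on both sides. At the saddle point the reacting atoms form a ring of five atoms.

The product has a new ring of five atoms and carries no formal charges. C1 is now a saturated ring carbon with its two methyl groups, and the new ring double bond carries the acetyl group on C2 and the hydrogen on C3.

Barriers from the separated molecules, in electronic energy, in the gas phase, on geometries optimised at B3LYP-D3(BJ)/def2-SVP. This step's barrier is 13.5 kcal/mol at B3LYP/def2-SVP and 4.4 kcal/mol at B3LYP-D3(BJ)/def2-SVP: it moves by -9.1 kcal/mol. The class's own record, 511 steps computed alike: a median move of -8.9 kcal/mol, eight of ten from -10.6 kcal/mol to -6.8 kcal/mol: this step lies inside that span. Add the class's median to a barrier at B3LYP/def2-SVP: in eight of ten or more of these steps the sum lay within 2.1 kcal/mol of the barrier at B3LYP-D3(BJ)/def2-SVP; on a next step of the class allow for as much. For this step too the sum came within the allowance: 4.6 kcal/mol, 0.2 kcal/mol from its barrier at B3LYP-D3(BJ)/def2-SVP. A basis as small as def2-SVP describes oxidised sulfur poorly. This step's barrier is better taken from ωB97M-V/def2-TZVP, which on the same geometries gives 17.1 kcal/mol.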